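A: Take the drawing: `c1c(-c2cc3c([nH:2][c:5](=[O:3])n3-c3cc(c(OC)c(OC)c3)OC)c(n2)C(=O)NC)cc(O)c(OC)c1.[OH2:6]>>COc1c(O)cc(-c2cc3c(c(n2)C(=O)NC)[n:2][c:5](n3-c2cc(OC)c(c(OC)c2)OC)[OH:3])cc1.[OH2:6]`. The forecaster pictured one water molecule giving H6 to O3 and taking H2 from N2 in a single motion.

B: What class of step is this, as drawn?

A: The drawing shows a proton shift from a nitrogen to the oxygen of the carbonyl group beside it, with water carrying the proton.

B: And what did the forecaster have in hand?

A: The forecaster had the structures, the changing bonds, the method and what was asked, but no number.

B: What did it weigh for the barrier?

A: It reasoned that the step would be clearly uphill. The forecaster argued that the urea carbonyl would be lost, with only partial repayment from the five-membered ring. The forecaster thought that a bridging water would spare the step the heavy cost of a direct four-centre shift.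

B: Can one water reach across that ring edge?

A: The forecaster reasoned that bonds outside a five-membered ring would splay outward. One water should have to stretch across that gap, and the cycle should be less comfortable than in pyridone-type systems. It also reasoned that the binding of the water would add to the barrier.

B: And the transition state?

A: The forecaster thought an uphill step should give a fairly late transition state. It reasoned that the imine-like N2 of the product would be a good base, so H2 should lie near the middle of its transfer. H2 should sit somewhat nearer the water oxygen, with N2-H2 clearly stretched and H2-O6 the shorter of the two.

B: Now the calculation. On what footing do its numbers stand?

A: Behind both energies and geometries stands OrbMol v2 (a neural network potential). The potential was fitted to ωB97M-V with def2-TZVPD. A small network taught on related steps at the potential's target DFT level corrected each electronic energy. For what comes next, energies are gas-phase electronic energy, measured from the complex of the two partners.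

B: How do product and reactants compare in energy?

A: The step carries a reaction energy that comes to 13.8 kcal/mol from start to end of the path, the products lying together as one complex.

B: And how high does the barrier lie?

A: The calculation arrives at an activation barrier of 23.3 kcal/mol. The blind forecast of 27.0 kcal/mol for the barrier lay 3.7 kcal/mol too high. A single arrangement and conformer of the partners was followed, and a lower one may exist.

B: Turn to the structures. What happens around H6?

A: The reactant has an H6-O6 distance of 0.97 Å in the path's first minimum, and the saddle point has H6-O6 of length 1.17 Å at the saddle. On the other side of H6, the product has O3-H6 measuring 0.99 Å at the product end of the path, and the saddle point has O3-H6 of length 1.29 Å at the transition state.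

B: What about the ring atoms that H6 and H2 leave and join?

A: In the reactant C5-O3 is drawn as a double bond; in the product O3 carries the former H6 as a hydroxyl group. The bond orders are Wiberg's, from GFN2-xTB. The saddle point has a bond order of 1.34 for C5-O3 at the saddle point and a bond order of 1.35 for N2-C5, beside a bond order of 0.34 for O3-H6 and a bond order of 0.50 for H6-O6.

B: Now H2.

A: Its two bonds at the saddle point have a bond order of 0.28 for N2-H2 and a bond order of 0.58 for H2-O6. For the nitrogen side, the reactant has an N2-H2 distance of 1.02 Å at the start of the path, and the saddle point has N2-H2 at 1.40 Å at the transition state. The guess of 1.30 Å for N2-H2 was 0.10 Å too short.

B: And the water side of H2?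

A: The product has H2-O6 at 0.98 Å at the path's product end, and the saddle point has an H2-O6 separation of 1.13 Å at the saddle point. The guess of 1.19 Å for H2-O6 proved 0.06 Å too long. Zero-point energy is left out of the electronic energies, and a hydrogen moves in this step.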